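You ask: what is the barrier of this step, when one saddle point seems to carry several numbers? Let us begin with the drawing, labels included: `Clc1ccc([N:3]=[N+:7]=[N-:2])cc1.c1csc([C:6]#[CH:4])c1>>Clc1ccc(-[n:3]2[n:7][n:2][c:6](-c3cccs3)[cH:4]2)cc1`. N3 carries a benzene ring with a chlorine atom at the position opposite, and a chain runs from N3 through N7 to the terminal N2. C6 carries a thiophene ring, attached at the carbon next to sulfur, and C4 at the end of the alkyne carries a hydrogen. Two bonds form, N3-C4 and N2-C6. The product holds a five-membered ring of three nitrogens and two carbons.

The step drawn here, read from left to right, is a 1,3-dipolar cycloaddition of an azide to an alkyne.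

Before any calculation, the forecaster reasoned that the climb should come mainly from the distortion of bending the linear azide and the linear alkyne toward the ring geometry. It reasoned that the frontier orbitals of the partners should match only modestly. The forecaster expected the reaction to be strongly exothermic, with the stabilisation of the new ring adding to the gain from two new sigma bonds.

Now for numbers. From here on, unless the sentence names something else, read every energy as electronic energy at ωB97M-V/def2-TZVP on geometries from B3LYP-D3(BJ)/def2-SVP in the gas phase and every barrier as measured from the separated molecules. The starting point is a 19.8 kcal/mol barrier in electronic energy above the separated molecules at ωB97M-V/def2-TZVP//B3LYP-D3(BJ)/def2-SVP in the gas phase. On the height of this climb, the blind forecast of 23.0 kcal/mol for the barrier in electronic energy above the separated molecules at ωB97M-V/def2-TZVP//B3LYP-D3(BJ)/def2-SVP in the gas phase turned out 3.2 kcal/mol too high.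

Now keep the saddle point and change the kind of energy. Including the vibrational zero point, the calculation arrives at a 20.3 kcal/mol barrier in electronic energy with zero-point energy above the separated molecules at ωB97M-V/def2-TZVP//B3LYP-D3(BJ)/def2-SVP in the gas phase. Enthalpy is next in line. The enthalpy of activation is the difference in enthalpy between the saddle point and the separated molecules, so it holds the electronic energy, the zero-point energy and the thermal energy terms. For this step, the figure is a 20.2 kcal/mol barrier in enthalpy above the separated molecules at ωB97M-V/def2-TZVP//B3LYP-D3(BJ)/def2-SVP in the gas phase. Passing to free energy, we reach a 32.2 kcal/mol barrier in free energy (harmonic, 1 atm) above the separated molecules at ωB97M-V/def2-TZVP//B3LYP-D3(BJ)/def2-SVP in the gas phase. Changing the treatment of the low modes gives a 33.9 kcal/mol barrier in free energy (low modes after Grimme, 1 atm) above the separated molecules at ωB97M-V/def2-TZVP//B3LYP-D3(BJ)/def2-SVP in the gas phase. The standard state is the remaining choice, and it leads to a 30.3 kcal/mol barrier in free energy (harmonic, 1 M) above the separated molecules at ωB97M-V/def2-TZVP//B3LYP-D3(BJ)/def2-SVP in the gas phase and to a 32.0 kcal/mol barrier in free energy (low modes after Grimme, 1 M) above the separated molecules at ωB97M-V/def2-TZVP//B3LYP-D3(BJ)/def2-SVP in the gas phase.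

Next, hold the geometries fixed and change the method. Side by side, on the geometries optimised at B3LYP-D3(BJ)/def2-SVP, the saddle point's and those of the minima on both sides, the barrier in electronic energy above the separated molecules in the gas phase comes to 14.0 kcal/mol at B3LYP-D3(BJ)/def2-SVP, 12.7 kcal/mol at B3LYP-D3(BJ)/6-31G(d), 17.5 kcal/mol at B3LYP-D3(BJ)/def2-TZVP, 19.9 kcal/mol at M06-2X/6-311+G(d,p) and 19.8 kcal/mol at ωB97M-V/def2-TZVP. Now take each against the geometry's own level. With B3LYP-D3(BJ)/def2-SVP as the reference, B3LYP-D3(BJ)/6-31G(d)//B3LYP-D3(BJ)/def2-SVP gives a barrier, counted from the separated molecules, that is 1.3 kcal/mol lower, in electronic energy in the gas phase. Then, with B3LYP-D3(BJ)/def2-SVP as the reference, B3LYP-D3(BJ)/def2-TZVP//B3LYP-D3(BJ)/def2-SVP gives a barrier, counted from the separated molecules, that is 3.5 kcal/mol higher, in electronic energy in the gas phase. Finally, with B3LYP-D3(BJ)/def2-SVP as the reference, M06-2X/6-311+G(d,p)//B3LYP-D3(BJ)/def2-SVP gives a barrier, counted from the separated molecules, that is 5.9 kcal/mol higher, in electronic energy in the gas phase.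

Solvent comes last. Going from the gas phase to a conductor-like polarizable continuum model of acetonitrile at B3LYP-D3(BJ)/def2-SVP, in electronic energy, raises the barrier, counted from the separated molecules, by 1.6 kcal/mol, while going from the gas phase to the SMD (solvation model based on density) continuum model of acetonitrile at B3LYP-D3(BJ)/def2-SVP, in electronic energy, moves the barrier, counted from the separated molecules, by 0.4 kcal/mol: the two values count as about the same. For the other solvent, going from the gas phase to a conductor-like polarizable continuum model of toluene at B3LYP-D3(BJ)/def2-SVP, in electronic energy, moves the barrier, counted from the separated molecules, by 1.0 kcal/mol: the two values count as about the same, while going from the gas phase to the SMD (solvation model based on density) continuum model of toluene at B3LYP-D3(BJ)/def2-SVP, in electronic energy, moves the barrier, counted from the separated molecules, by 0.3 kcal/mol: the two values count as about the same.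

Where does the step lead? One method finds a reaction energy of -62.1 kcal/mol in electronic energy between the minima at the two ends of the path at B3LYP-D3(BJ)/def2-SVP in the gas phase. The step leads to a reaction energy of -65.2 kcal/mol in electronic energy between the minima at the two ends of the path at ωB97M-V/def2-TZVP//B3LYP-D3(BJ)/def2-SVP in the gas phase. The relaxed molecules give a reaction energy of -71.7 kcal/mol in electronic energy between the separate, relaxed molecules of the two sides at ωB97M-V/def2-TZVP//B3LYP-D3(BJ)/def2-SVP in the gas phase. The blind forecast of -60.0 kcal/mol for the reaction energy in electronic energy between the separate, relaxed molecules of the two sides at ωB97M-V/def2-TZVP//B3LYP-D3(BJ)/def2-SVP in the gas phase turned out 11.7 kcal/mol too high.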